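`CC[N+:7](=[CH2:9])[O-:8].CCC(=O)[C:1](C)=[CH2:3]`

Notes on this one, for when I come back to it. On the left partner, N7 carries an ethyl group and a formal plus charge. It is double-bonded to the methylene carbon C9 and single-bonded to O8, which carries the formal minus charge. On the right partner, C1 carries a methyl group and a propanoyl group and is double-bonded to C3, a bare methylene end. So C1 has no hydrogen on it and C3 has two. C9 and O8 are the two ends of the three-atom unit C9, N7, O8; C1 and C3 are the two ends of the alkene. The reaction as drawn: `CC[N+:7](=[CH2:9])[O-:8].CCC(=O)[C:1](C)=[CH2:3]>>CCC(=O)[C@@:1]1(C)[CH2:9][N:7](CC)[O:8][CH2:3]1`.

As drawn, from left to right, this step is a 1,3-dipolar cycloaddition of a nitrone to an alkene.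

Reading across the arrow, two bonds form: C9-C1, which joins the methylene carbon of the nitrone to the carbon with the two substituents, and O8-C3, which joins the oxygen to the bare methylene end. C9-N7 drops to a single bond, and so does C1-C3. The formal charges on N7 and O8 are gone on the right. C9, N7, O8, C3 and C1 now make up one five-membered ring, with the ethyl group still on N7. C1 is a ring carbon holding both the methyl and the propanoyl group, and it is a stereocentre as drawn.

Now the calculation. The transition state of this path is endo, with the propanoyl group as the reference group, and s-cis: the oxygen of the carbonyl group on C1 lies on the same side of its bond to C1 as the double bond C1-C3. Unless something else is named, an energy here is an electronic energy at B3LYP-D3(BJ)/def2-SVP in the gas phase and a barrier is counted from the complex of the two partners. Also, the bond orders are of Wiberg's kind, in the IAO basis. The path has a single stage.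

Eyes on C9-C1 and O8-C3 for the climb. Once 25% of the stretch of the path in which the bonds change lies behind, the electronic energy at B3LYP-D3(BJ)/def2-SVP in the gas phase has come to 6.7 kcal/mol above the complex of the two partners; C9-C1 measures 2.55 Å (bond order 0.12), O8-C3 measures 2.17 Å (0.21).

Where does the transition state lie? The transition state is reached at 51% of the stretch of the path in which the bonds change. And how far have the two new bonds come there, going by bond order? The two forming bonds have made 42% of their change in bond order at the transition state, on average: by that measure (under 40% early, over 60% late) it is central; where it lies on the way, in per cent of the stretch, is another measure. How high is that saddle point? The calculation gives an 11.0 kcal/mol barrier at B3LYP-D3(BJ)/def2-SVP in the gas phase, in electronic energy, above the complex of the two partners, and beside it stands a 13.1 kcal/mol barrier at ωB97M-V/def2-TZVP//B3LYP-D3(BJ)/def2-SVP in the gas phase, in electronic energy, above the complex of the two partners.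

Then the same pair again, C9-C1 and O8-C3, on the descent. Once 98% of the stretch of the path in which the bonds change lies behind, the electronic energy at B3LYP-D3(BJ)/def2-SVP in the gas phase has come to 12.4 kcal/mol below the complex of the two partners; C9-C1 measures 1.71 Å (bond order 0.85), O8-C3 measures 1.48 Å (0.92).

The path goes on beyond the point at 98% of that stretch: the energy there is still 5.9 kcal/mol above the minimum at the product end of the path. The step has a reaction energy of -18.3 kcal/mol at B3LYP-D3(BJ)/def2-SVP in the gas phase, in electronic energy, between the minima at the two ends of the path.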